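`O=[C:7]=[CH:4]Br.CC(C)(C)OC[CH:6]=[O:8]`

Bonds to make: C4-C6 and C7-O8, in `O=[C:7]=[CH:4]Br.CC(C)(C)OC[CH:6]=[O:8]>>CC(C)(C)OC[C@@H:6]1[C@H:4](Br)[C:7](=O)[O:8]1`. Bonds to break outright: none as drawn. C4-C7 drops to a single bond, and C6-O8 drops to a single bond.

Now the partners. The left one, `O=[C:7]=[CH:4]Br`, is a bromoketene. C7 is the central carbon of the cumulene, doubly bonded to its own oxygen on one side and to C4 on the other. C4 carries the bromine and one hydrogen. The right one, `CC(C)(C)OC[CH:6]=[O:8]`, is an aldehyde. C6 is the carbonyl carbon, with one hydrogen and a methylene arm that leads through an ether oxygen to a tert-butyl group, and O8 is its carbonyl oxygen.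

Then the product, `CC(C)(C)OC[C@H:6]1[O:8][C:7](=O)[C@H:4]1Br`. Walk round the ring: C4 to C6, C6 to O8, O8 to C7, C7 back to C4. That makes a four-membered ring of three carbons and one oxygen, a lactone, with the ketene's own oxygen outside it as the carbonyl oxygen on C7.

Check each ring atom. C4 swaps one of its two bonds to C7 for a bond to C6 and keeps its bromine and hydrogen. C6 swaps one of its two bonds to O8 for a bond to C4 and keeps its hydrogen and the arm. C7 holds on to its double bond to the outer oxygen and takes on O8. O8 ends with one bond to C6 and one to C7. C4 and C6 are both stereocentres as drawn.

How high is the barrier to this product?

Energies are electronic, at B3LYP-D3(BJ)/def2-SVP; the barrier is counted from the complex of the two partners; each number in a solvent rests on single points at the gas-phase geometries and is set against the gas phase; 0.5 kcal/mol or less counts as about the same. In the calculation this step has a barrier of 20.3 kcal/mol in the gas phase. The outer oxygen on C7 stays a carbonyl oxygen in the drawn product. Acetonitrile lowers the barrier by 0.2 kcal/mol in the conductor-like model and lowers it by 1.0 kcal/mol in SMD: the first counts as about the same as in the gas phase. The bromine stays on C4 in the drawn product. Toluene lowers the barrier by 0.1 kcal/mol in the conductor-like model and lowers it by 0.6 kcal/mol in SMD: the first counts as about the same as in the gas phase. The ether arm stays on C6, outside the ring as drawn. Between the two solvents in the conductor-like model the barrier differs by 0.1 kcal/mol, which counts as about the same. Charges are IAO charges. The labelled atoms are C4, the ketene carbon bearing bromine, C7, the central ketene carbon, C6, the aldehyde carbon, and O8, the aldehyde oxygen; C4-C6 forms, C7-O8 forms, C4-C7 drops to a single bond and C6-O8 drops to a single bond. At the transition state the labelled atoms bear about as much charge, signs aside, as at the reactant end of the path. In every 100 steps computed alike whose labelled atoms bear about as much charge, signs aside, at the transition state, acetonitrile in the conductor-like model lowers the barrier in 51, raises it in 16 and leaves it about the same in 33: this step belongs to the 33 with about the same barrier; in SMD acetonitrile lowers this step's barrier.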